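The forecaster could see the structures, the bonds that change, the level and the medium. It could see no number from the calculation.

The step as drawn is `C[C:1]([CH3:2])=[C:9](C)[C:6](c1ccc(F)cc1)=[O:7]>>C[C:1](=[CH2:2])/[C:9](C)=[C:6](/c1ccc(F)cc1)[OH:7]`.

As drawn, from left to right, this step is a [1,5] sigmatropic shift of hydrogen from a methyl group, cis to the carbonyl group, to the oxygen of an enone or enal, giving a dienol.

What do the structures show? In the reactant C1 carries a methyl group and the methyl carbon C2, and C1 is doubly bonded to C9. C9 carries a further methyl group and is joined to the carbonyl carbon C6, which bears the fluorophenyl ring and the oxygen O7. As drawn, H2-C2 breaks and H2-O7 forms. C2-C1 rises to a double bond, C1-C9 drops to a single bond, C9-C6 rises to a double bond and C6-O7 drops to a single bond.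

How high should the climb be? The forecaster mistook the bond at C2 for a plain, unactivated methyl bond, though it is allylic, at the γ position of the enone. It reasoned that oxygen would be a decent acceptor for the hydrogen but not a strongly basic one. It thought the methyl groups on C1 and C9 would offer some help to the new diene and would also work against planarity. The fluorophenyl group was thought to have an effect that would roughly cancel between the two ends. The forecaster concluded that oxygen would make the climb easier than a carbon acceptor would.

Where should the hydrogen stand at the transition state? The forecaster pictured it roughly midway between C2 and O7. It expected the two lengths to lie near each other, and it concluded that the transition state would be central.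

How high is the climb in the calculation? Energies come next, and unless something else is named, an energy here is a free energy (harmonic, 1 atm) at ωB97M-V/def2-TZVP on geometries from B3LYP-D3(BJ)/def2-SVP in the gas phase and a barrier is counted from the reactant at its lowest located minimum. The calculation gives a barrier of 31.6 kcal/mol at ωB97M-V/def2-TZVP//B3LYP-D3(BJ)/def2-SVP in the gas phase, in free energy (harmonic, 1 atm), above the reactant at its lowest located minimum. The blind forecast of 36.0 kcal/mol for the barrier in free energy (harmonic, 1 atm) above the reactant at its lowest located minimum at ωB97M-V/def2-TZVP//B3LYP-D3(BJ)/def2-SVP in the gas phase lies 4.4 kcal/mol over the calculated value.

What separates the two ends of the step? The computed profile has a reaction energy of 13.0 kcal/mol at ωB97M-V/def2-TZVP//B3LYP-D3(BJ)/def2-SVP in the gas phase, in free energy (harmonic, 1 atm), between the reactant and the product, each at its lowest located minimum.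

Where does the hydrogen stand? On the carbon side the path begins with H2-C2 at 1.10 Å at the reactant end of the path and arrives at H2-C2 at 1.37 Å at the transition state. The forecast of 1.36 Å for H2-C2 is 0.01 Å shorter than the calculated value and counts as a hit. The oxygen side of the path has H2-O7 at 0.97 Å at the product end of the path and H2-O7 at 1.25 Å at the transition state. The forecast of 1.28 Å for H2-O7 is 0.03 Å longer than the calculated value and counts as a hit.

The remaining question concerns the look of the transition state. For this question, the bond orders are of Wiberg's kind, in the IAO basis and the charges are IAO charges, at B3LYP-D3(BJ)/def2-SVP. Along the chain the saddle point has C2-C1 with a bond order of 1.35 at the transition state and C1-C9 with a bond order of 1.36. The next two bonds stand as C9-C6 with a bond order of 1.34 and C6-O7 with a bond order of 1.38. The migrating hydrogen goes from a charge of 0.14 e on H2 at the reactant end of the path to a charge of 0.27 e on H2 at the transition state. The methyl carbon goes from a charge of -0.39 e on C2 at the reactant end of the path to a charge of -0.46 e on C2 at the transition state, and the oxygen goes from a charge of -0.42 e on O7 at the reactant end of the path to a charge of -0.44 e on O7 at the transition state.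

How far have the two bonds to hydrogen come? The optimised saddle point has H2-C2 with a bond order of 0.44 and H2-O7 with a bond order of 0.41. H2-C2 has made 55% of its change in bond order, and H2-O7 has made 51% of its change in bond order. H2-C2 and H2-O7 are about equally far along at the transition state. Along the path the bonds change in one stage. On average the two forming and breaking bonds stand at 53% of their change in bond order at the transition state. The blind forecast that the transition state would be central holds: the transition state is central.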